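What do the drawings show, with no energy named yet? In `CC/[CH:5]=[N+:4](/C)[O-:2].C[C:8](C)=[CH:9]C(F)(F)F>>CC[C@H:5]1[N:4](C)[O:2][C:8](C)(C)[C@@H:9]1C(F)(F)F` the oxygen O2 and the carbon C5 of the dipole meet the two alkene carbons, C8 and C9. The second reaction uses the same dipole with the alkene `C[C:8](C)=[CH:9][N+](=O)[O-]`. C5 carries an ethyl group and one hydrogen, and N4 carries a methyl group. C8 carries two methyl groups. C9 carries one hydrogen and the group that varies: trifluoromethyl in one member, nitro in the other. Two bonds form, C5-C9 and O2-C8. The one change sits directly on C9, an atom that gains a bond, and next to C8, the atom that gains the other. Does a group in that position touch the barrier, and in which direction?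

The forecaster reasoned that the nitro group would pull electron density out of the double bond by conjugation and lower its empty orbital. It thought the trifluoromethyl group would withdraw only inductively and lower that orbital much less. The forecaster concluded that the nitro member would have the lower barrier. The gap would come mainly from the difference between a conjugated acceptor and a purely inductive one.

The setting, unless another is named: electronic energy, ωB97M-V/def2-TZVP//B3LYP-D3(BJ)/def2-SVP, the gas phase, with a barrier measured from the separated molecules. The blind forecast that the nitro member would have the lower barrier holds: the barrier in electronic energy above the separated molecules at ωB97M-V/def2-TZVP//B3LYP-D3(BJ)/def2-SVP in the gas phase for the trifluoromethyl member, 11.0 kcal/mol, is higher than that for the nitro member, 8.2 kcal/mol. Put as one difference in the calculation, the barrier in electronic energy above the separated molecules at ωB97M-V/def2-TZVP//B3LYP-D3(BJ)/def2-SVP in the gas phase of the nitro member lies 2.8 kcal/mol below that of the trifluoromethyl member. Concerning the size of that difference, the blind forecast of 5.0 kcal/mol for the gap by which the nitro member would lie below the other, both barriers taken in electronic energy above the separated molecules at ωB97M-V/def2-TZVP//B3LYP-D3(BJ)/def2-SVP in the gas phase, came out 2.2 kcal/mol too large. How far does the direction hang on the method used for the energy? The barrier in electronic energy above the separated molecules at B3LYP-D3(BJ)/def2-SVP in the gas phase for the trifluoromethyl member, 4.8 kcal/mol, is higher than that for the nitro member, 3.2 kcal/mol.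

Barriers give a size. The reacting atoms need their own look: how does each forming bond stand at each transition state? The bond orders are of Wiberg's kind, in the IAO basis, at B3LYP-D3(BJ)/def2-SVP. The group sits on C9, and C5-C9 is the bond forming at that atom. What has that bond done by the transition state? The two members are about the same in the C5-C9 distance and the mean share of their change in bond order that the two forming bonds have made, all at the transition state.

The other new bond, O2-C8, ties the oxygen of the dipole to the neighbour of C9. How long is it at the saddle point? O2-C8 at the transition state of the trifluoromethyl member, 2.07 Å, is longer than that bond at the transition state of the nitro member, 1.96 Å. How evenly do the two bonds change? The synchronicity at the transition state of the nitro member, 0.87, is smaller than that at the transition state of the trifluoromethyl member, 1.00. At the transition state of the trifluoromethyl member, O2-C8 and C5-C9 are about equally far along.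

And where does the step end, once the ring has closed? The reaction energy in electronic energy between the separate, relaxed molecules of the two sides at ωB97M-V/def2-TZVP//B3LYP-D3(BJ)/def2-SVP in the gas phase for the trifluoromethyl member, -33.6 kcal/mol, and that for the nitro member, -33.6 kcal/mol, are about the same.

One question remains. Does the O2-C8 distance at the transition state go along with the barrier in this pair?

In this pair the lower barrier in electronic energy above the separated molecules at ωB97M-V/def2-TZVP//B3LYP-D3(BJ)/def2-SVP in the gas phase goes with the shorter O2-C8 distance at the transition state.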